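`FC(F)(F)[C:8]#[N+:5][O-:6].C1COC([C:7]#[N:3])O1`

Five atoms make the ring where the bonds change, C8, N5, O6, C7 and N3, and this is the step as drawn: `FC(F)(F)[C:8]#[N+:5][O-:6].C1COC([C:7]#[N:3])O1>>FC(F)(F)[c:8]1[n:5][o:6][c:7](C2OCCO2)[n:3]1`. The step drawn here, read from left to right, is a 1,3-dipolar cycloaddition of a nitrile oxide to a cyano group. Partner A is `[O-:6][N+:5]#[C:8]C(F)(F)F`, which bears N5, O6 and C8, and partner B is `[N:3]#[C:7]C1OCCO1`, which bears N3 and C7.

Reading the drawing: N3 has to reach C8 and O6 has to reach C7, so two bonds form, C8-N3 and O6-C7, and no bond is drawn as breaking. C8-N5 and N3-C7 are drawn triple on the left, and both lie in the new ring on the right. In partner A, N5 carries the plus charge and O6 the minus charge. The trifluoromethyl group stands on C8, and in partner B, C7 is bonded to the ring carbon flanked by two oxygens. Open questions for me: how far apart are the reacting ends at the saddle point, which of the two new bonds has come further, and which partner gives electrons? What does it cost to bend each partner into shape, and how high is the climb?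

Geometry to start with. The optimised saddle point has lengths of 2.00 Å for C8-N3 and 2.33 Å for O6-C7 at the transition state. For comparison, the finished ring has a C8-N3 distance of 1.37 Å at the product end of the path and an O6-C7 distance of 1.34 Å.

Bond orders next: charges are IAO charges and bond orders are Wiberg bond orders in the IAO basis, at B3LYP-D3(BJ)/def2-SVP. At the saddle point the calculation has a C8-N3 bond order of 0.32 at the transition state and an O6-C7 bond order of 0.19. As for progress, C8-N3 has covered 26% of the way to its product bond order, and O6-C7 has covered 16% of the way to its product bond order. Along the path O6-C7 lags behind C8-N3. The other three ring bonds come out with an N5-O6 bond order of 1.41 at the transition state, a C8-N5 bond order of 2.10 and an N3-C7 bond order of 2.63.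

Where on the path does that place the saddle point? The transition state is early, and the two forming bonds have made 21% of their change in bond order on average at the transition state. Does the path stop at an intermediate on the way? The path has a single stage, with a synchronicity of 0.76 at the transition state.

Which way does charge move? Partner B has given up 0.05 e of charge at the transition state, and partner A has taken up 0.05 e of charge at the transition state.

Now the height of the climb. Unless the sentence names something else, read every energy as electronic energy at ωB97M-V/def2-TZVP on geometries from B3LYP-D3(BJ)/def2-SVP in the gas phase and every barrier as measured from the complex of the two partners. The calculation gives a barrier of 17.7 kcal/mol above the complex of the two partners, in electronic energy at ωB97M-V/def2-TZVP//B3LYP-D3(BJ)/def2-SVP in the gas phase.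

Bending the partners into shape is the next thing to price. The electronic distortion energy of partner B at B3LYP-D3(BJ)/def2-SVP in the gas phase, 2.1 kcal/mol, is smaller than that of partner A, 21.0 kcal/mol. Once distorted, the partners meet with an electronic interaction energy of -13.2 kcal/mol between the two distorted partners at the transition state at B3LYP-D3(BJ)/def2-SVP in the gas phase.

And where does the step end? The path closes with a -60.3 kcal/mol reaction energy between the minima at the two ends of the path, in electronic energy at ωB97M-V/def2-TZVP//B3LYP-D3(BJ)/def2-SVP in the gas phase.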